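Student: What happens when this molecule moves its acyl group from oxygen to nitrogen, and how high is the climb?

Tutor: Let us start with the structures as drawn: `CCC[C:4](=O)[O:6]/[CH:9]=[N:2]/C>>CCC[C:4](=O)[N:2](C)[CH:9]=[O:6]`. On the left, C4 is a carbonyl carbon that carries a propyl chain and is bonded to O6. O6 is bonded in turn to C9, which bears one hydrogen and a double bond to N2. N2 carries a methyl group. On the right, C4 is bonded to N2, and O6 has become the carbonyl oxygen on C9. So N2-C4 forms and O6-C4 breaks. C9-N2 drops to a single bond, and C9-O6 rises to a double bond.

As drawn, from left to right, this step is a Mumm rearrangement.

From the structures alone, one would expect the lone pair of N2 to swing onto the carbonyl carbon C4. The forecaster reasoned that the new amide-type carbon-nitrogen bond should be worth more than the lost carbon-oxygen bond. The forecaster expected a central transition state. The forecaster also reasoned that N2 should approach C4 first, and that O6-C4 should lengthen only once the new bond was substantially developed. The forecaster pictured a path in two stages, with an addition-like phase followed by an elimination-like phase. The forecaster inferred its barrier from a cyclic transition state with a strong bond partly broken.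

Now to the path itself: unless something else is named, an energy here is an electronic energy at B3LYP-D3(BJ)/def2-SVP in the gas phase, and a barrier is counted from the minimum at the reactant end of the path. Bond orders are Wiberg bond orders in the IAO basis.

Where does the transition state lie? The transition state comes at 30% of the stretch of the path in which the bonds change. Watch N2-C4 and O6-C4 at that point: 30% into the stretch of the path in which the bonds change, the electronic energy at B3LYP-D3(BJ)/def2-SVP in the gas phase stands at 18.8 kcal/mol above the minimum at the reactant end of the path; N2-C4 is 1.92 Å long (bond order 0.41), O6-C4 is 1.81 Å long (0.44).

How high is the climb? The calculation gives a 20.8 kcal/mol barrier in electronic energy above the minimum at the reactant end of the path at ωB97M-V/def2-TZVP//B3LYP-D3(BJ)/def2-SVP in the gas phase. On the path itself, the climb comes out as an 18.8 kcal/mol barrier in electronic energy above the minimum at the reactant end of the path at B3LYP-D3(BJ)/def2-SVP in the gas phase. The blind forecast of 28.0 kcal/mol for the barrier in electronic energy above the minimum at the reactant end of the path at B3LYP-D3(BJ)/def2-SVP in the gas phase lies 9.2 kcal/mol over the calculated value.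

Next, the position of the saddle point. The blind forecast that the transition state would be central holds: the two forming and breaking bonds have made 46% of their change in bond order at the transition state, on average: by that measure (under 40% early, over 60% late) it is central; where it lies on the way, in per cent of the stretch, is another measure.

Do the two bonds change together or one after the other? N2-C4 reaches half of its change at 35% of the stretch of the path in which the bonds change, and O6-C4 reaches half of its change at 29% of that stretch. The blind forecast that N2-C4 would change before O6-C4 along the path has the numbers leaning against it: they put O6-C4 ahead, though not by enough on every measure for a firm call.

And what is the shape of the path? The forecast that the path would run in two stages does not hold: the path has a single stage.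

Now look at N2-C4 and O6-C4 again: 98% into the stretch of the path in which the bonds change, the electronic energy at B3LYP-D3(BJ)/def2-SVP in the gas phase stands at 11.4 kcal/mol below the minimum at the reactant end of the path; N2-C4 is 1.45 Å long (bond order 0.95), O6-C4 is 2.75 Å long (0.01). The point at 98% of that stretch is not the path's end: its energy stands 10.2 kcal/mol above the minimum at the product end of the path. The step as a whole has a -21.6 kcal/mol reaction energy in electronic energy between the minima at the two ends of the path at B3LYP-D3(BJ)/def2-SVP in the gas phase.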